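Start with what sits where, in the reaction as drawn: `CO[C:2]1=[C:6](OC)[C@H:5](COC(C)=O)[C:1]1=O>>CO[C:2](/[C:6](OC)=[CH:5]/COC(C)=O)=[C:1]=O`. The reactant is a cyclobutenone, a four-membered ring of carbon atoms. C1 is the ring carbonyl carbon, with its oxygen doubly bonded and no other substituent. C2 is bonded to C1 and bears a methoxy group. C6 also bears a methoxy group, and the ring double bond joins it to C2. C5 closes the ring between C6 and C1. It is the one saturated ring carbon, it bears a hydrogen and an acetoxymethyl side chain, and it is drawn as a stereocentre.

Now the other side of the arrow. The ring is gone and the chain runs open from C1 to C5. C1 has two double bonds, one to its oxygen and one to C2, which makes the product a ketene. C2 still bears its methoxy group, and so does C6. C6 is now doubly bonded to C5, and C5 still carries its hydrogen and the acetoxymethyl side chain, with its stereocentre gone.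

So what has to change? Only one bond is lost outright: C1-C5 breaks. Nothing new forms between atoms that were apart. The rest is a shift of bond orders along the ring: C1-C2 rises to a double bond, C6-C5 rises to a double bond, and C2-C6 drops to a single bond. The methoxy groups and the acetate stay as drawn on both sides, all in one step from ring to open chain. How high is the barrier to this opening?

Each number in a solvent rests on single points at the gas-phase geometries, in electronic energy at B3LYP-D3(BJ)/def2-SVP, and is set against the gas phase; the barrier is counted from the minimum at the reactant end of the path; up to 0.5 kcal/mol counts as about the same. The calculation gives the ring opening a barrier of 25.5 kcal/mol in the gas phase. In acetonitrile the conductor-like model raises the barrier by 2.4 kcal/mol and SMD raises it by 2.5 kcal/mol. In toluene the conductor-like model raises the barrier by 1.3 kcal/mol and SMD raises it by 1.5 kcal/mol. In the conductor-like model the barrier comes out 1.1 kcal/mol higher in acetonitrile than in toluene. The charges are IAO charges. The labelled atoms are the ring carbons C1, C2, C5 and C6 as drawn: C1-C5 breaks, C1-C2 rises to a double bond, C6-C5 rises to a double bond, and C2-C6 drops to a single bond. At the transition state the labelled atoms bear 0.13 e more charge, signs aside, than at the reactant end of the path. In every 100 steps computed alike whose labelled atoms bear over 0.10 e more charge, signs aside, at the transition state, acetonitrile in the conductor-like model lowers the barrier in 64, raises it in 16 and leaves it about the same in 20: this step belongs to the 16 with the higher barrier; in SMD acetonitrile raises this step's barrier.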